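`O=C1CC[N+:7](=[CH2:5])[N-:4]1.C[CH:9]=[CH2:3]>>C[C@@H:9]1[N:4]2C(=O)CC[N:7]2[CH2:5][CH2:3]1`

`O=C1CC[N+:7](=[CH2:5])[N-:4]1.CC(=O)N[CH:9]=[CH2:3]>>CC(=O)N[C@H:9]1[N:4]2C(=O)CC[N:7]2[CH2:5][CH2:3]1`

The two reactions shown share their class: either one, taken from left to right as drawn, is a 1,3-dipolar cycloaddition of an azomethine imine to an alkene.

The single change between the two structures is the group on C9 of the alkene: the methyl member has a methyl group there, and the acetamido member has an acetamido group, attached through its nitrogen. The left-hand side of each reaction holds two separate molecules. One is the azomethine imine, a five-membered ring with a carbonyl group, common to both members. In it, N7 bears the positive charge and is double-bonded to the methylene carbon C5 outside the ring, and its neighbour N4 bears the negative charge. The other molecule is the alkene, with C3 as its unsubstituted end and C9 as the end that bears the group. The right-hand side of each reaction is one neutral molecule made of two five-membered rings fused along the nitrogen-nitrogen bond. Two bonds form in both members: C5-C3 and N4-C9. C5-N7 drops to a single bond, and C3-C9 drops to a single bond. The formal charges on N4 and N7 are gone. The changed group sits directly on an atom whose bonds change, on both sides: on the alkene carbon C9 on the left, and on the ring carbon C9, bonded to N4 and C3, on the right.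

A reaction energy is, for both members, the difference between the separate, relaxed molecules of the two sides, left-hand side subtracted from right-hand side; neither kind of energy has structures of its own: structures and harmonic frequencies are those of B3LYP-D3(BJ)/def2-SVP; the level B3LYP-D3(BJ)/def2-SVP and the gas phase are common to the four reaction energies; two reaction energies within 1.0 kcal/mol of each other are too close to call; otherwise the more negative one is named as the lower; in the zero-point-corrected energy each molecule's electronic energy is raised by the zero-point energy of its harmonic vibrations. The methyl member has a reaction energy of -44.6 kcal/mol in electronic energy, the acetamido member one of -40.3 kcal/mol; the methyl member's reaction energy is the lower of the two, by 4.3 kcal/mol. Taken in the zero-point-corrected energy, the reaction energy is -39.3 kcal/mol in the methyl member's case and -35.3 kcal/mol in the acetamido member's; the methyl member's reaction energy is the lower of the two, by 4.0 kcal/mol. Subtracting the methyl member's reaction energy from the acetamido member's gives the energy of a formal exchange: the acetamido member's reaction forwards, the methyl member's backwards. From electronic energy to the zero-point-corrected energy, +5.3 kcal/mol is the shift of the methyl member's reaction energy and +5.0 kcal/mol that of the acetamido member's; that takes the difference from +4.3 kcal/mol to +4.0 kcal/mol: a change of 0.3 kcal/mol. From 303 reactions of this class 288 pairs were formed and counted: the median shift of a reaction energy is 4.9 kcal/mol in size, the median change of a difference 0.2 kcal/mol; eight in ten differences change by 0.5 kcal/mol or less; a lower member can be named in electronic energy in 200 pairs: in the zero-point-corrected energy the same member is lower in 184, the other in none, and the call is too close in 16; this pair is one of the pairs counted for the class. For a pair of the class that was not counted, the difference in electronic energy is kept as the estimate in the zero-point-corrected energy, with 0.5 kcal/mol either way covering eight cases out of ten; the lower member stays the lower in 184 of 200 pairs that can be ranked; one reaction energy alone shifts by 4.9 kcal/mol in the median, at least double the 0.2 kcal/mol of a difference; what is measured is the change of the kind of energy, not the error of the harmonic treatment. Carried over unchanged, this pair's difference would be off by 0.3 kcal/mol, within the 0.5 kcal/mol allowed; and the methyl member keeps the lower reaction energy from electronic energy to the zero-point-corrected energy.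

How often such an estimate holds was counted on some computed cases of the class; for further cases it may hold less often.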